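Notes to self, groups at the reacting atoms first: in `C[N:3]([CH:5]=O)[CH2:1]C>>C/[N:3]=[CH:1]/C.O=[CH2:5]` the nitrogen N3 carries a methyl group, the formyl carbon C5 and the methylene carbon C1 of an ethyl group. What changes in this step is this: a carbon-hydrogen bond forms, a carbon-hydrogen bond breaks, a carbon-nitrogen bond breaks and a carbon-nitrogen single bond becomes a double bond; the class of this step holds steps that start from one molecule, taken from two public data sets and computed anew, that share one pattern of such changes with it. The class takes in which changing bonds share an atom and leaves out all else in a structure; in size the members go up to 10 non-hydrogen atoms.

The starting molecule is a formamide with two different alkyl groups on N3. C5 is bonded to N3, to its carbonyl oxygen and to one hydrogen. C1 is bonded to N3, to the methyl group at the end of the ethyl chain and to two hydrogens, and H1 is one of those two. Three changes are single bonds made or lost: C1-H1 breaks, C5-H1 forms and N3-C5 breaks. At the saddle point the reacting atoms C1, N3, C5 and H1 form a ring of four atoms. The products are two separate molecules. One is the imine `C/[CH:1]=[N:3]/C`: C1-N3 rises to a double bond there, with C1 now bearing a methyl group and one hydrogen, and N3 bearing its methyl group. The other is formaldehyde `[CH2:5]=O`, in which C5 now bears the former H1 next to its own hydrogen and the oxygen.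

The two barriers told here count from the minimum at the reactant end of the path; in this class one molecule passes through the saddle point; all at B3LYP-D3(BJ)/def2-SVP in the gas phase, the geometries and harmonic frequencies too. The zero-point energy is the vibrational energy left at absolute zero; the saddle point's share less the starting point's is added to the electronic barrier. For this step the calculation gives 86.3 kcal/mol in electronic energy and 81.6 kcal/mol with zero-point energy: its correction is -4.7 kcal/mol. Among 83 steps of this class the correction runs from -5.1 kcal/mol to -3.6 kcal/mol in four cases of five, with -4.1 kcal/mol as its median; the step told here lies inside that range. To estimate a further step of this class, take 4.1 kcal/mol off its electronic barrier and expect to be within 1.0 kcal/mol, as for at least four in five counted steps. 86.3 kcal/mol less 4.1 kcal/mol leaves 82.2 kcal/mol; computed: 81.6 kcal/mol; the gap, 0.6 kcal/mol, lies inside the margin.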